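In `C=C[N:8]=[N+:1]=[N-:7].CN(C)[C:3]#[C:5]C>>C=C[n:8]1[n:1][n:7][c:3](N(C)C)[c:5]1C`, the bonds to be made are N8-C5 and N7-C3, and none is drawn as breaking. The step drawn here, read from left to right, is a 1,3-dipolar cycloaddition of an azide to an alkyne.

What does the azide bring to these bonds? It brings a chain of three nitrogens, N8, N1 and N7, with a formal positive charge on N1 and a formal negative charge on N7. N8 bears a vinyl group, and N7 stands at the open end of the chain.

What does the alkyne bring? Its triple bond joins C5 and C3. C3 bears a dimethylamino group, and C5 bears a methyl group.

What is new in the product? A five-membered ring of three nitrogens and two carbons has closed. C3 now holds N7 beside its dimethylamino group, and C5 holds N8 beside its methyl group. The formal charges are gone, and C5-C3 is a triple bond no more.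

Gas phase, electronic energies, barriers from the complex of the two partners; the geometries come from B3LYP-D3(BJ)/def2-SVP. From M06-2X/def2-TZVP to ωB97M-V/def2-TZVP this step's barrier goes from 31.4 kcal/mol to 28.4 kcal/mol: by -3.0 kcal/mol. In its class the 93 steps computed alike have a median move of -2.4 kcal/mol; eight of ten are found in the span from -2.8 kcal/mol to -1.9 kcal/mol: this step lies under the lower end of that span. The class's median added to the barrier at M06-2X/def2-TZVP estimates the barrier at ωB97M-V/def2-TZVP for a next step computed alike, 0.5 kcal/mol being the allowance: in the class itself that held for eight of ten or more of the steps. With nothing added this step's barrier at M06-2X/def2-TZVP lies 3.0 kcal/mol from the one at ωB97M-V/def2-TZVP; the class's median brings it to 29.0 kcal/mol, which is 0.6 kcal/mol off: outside the allowance. This step is itself among the 93 steps counted.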